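Which bonds have to be made and broken in `O=[CH:7][CH2:8][C@H:5]1CO1>>C1O[C:5]1=[CH2:8].O=[CH2:7]`? The bonds that change in this step: a carbon-hydrogen bond forms, a carbon-carbon bond breaks, a carbon-hydrogen bond breaks and a carbon-carbon single bond becomes a double bond; the members of its class, steps that start from one molecule, drawn from two public data sets and recomputed here, share this pattern. The sorting looks at the changing bonds and at which of them share an atom, at nothing beyond in the molecule; the members hold up to 10 non-hydrogen atoms.

What do you start from? One molecule, `O=[CH:7][CH2:8][C@H:5]1CO1`, an epoxide: a ring of three atoms, one oxygen and two carbons. C5 is the ring carbon that carries the side chain, and as drawn it is a stereocentre. It bears H5, the ring oxygen, the ring methylene carbon and C8. C8 is a methylene group between C5 and C7. C7 is the aldehyde carbon, with its double bond to oxygen and its own hydrogen.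

What happens at these atoms? C7-H5 forms, with H5 taken from C5 as C5-H5 breaks. C7-C8 breaks, and that cuts the side chain in two. C8-C5 rises to a double bond. At the saddle point, C5, C8, C7 and H5 make up a ring of four atoms.

How many molecules come out? Two. You get `[CH2:8]=[C:5]1CO1`, with the new double bond between ring carbon C5 and the methylene carbon C8, and `[CH2:7]=O`, formaldehyde, with the former H5 on C7 beside its other hydrogen.

In this class one molecule passes through the saddle point; its barriers here are measured from the minimum at the reactant end of the path, at B3LYP-D3(BJ)/def2-SVP, gas phase, on that level's own geometries and harmonic frequencies. The energy that vibrations keep at absolute zero, the zero-point energy, differs between starting point and saddle point: that difference is added to the electronic barrier. With zero-point energy the barrier of this step reads 77.8 kcal/mol, in electronic energy 81.5 kcal/mol: they differ by the correction, -3.7 kcal/mol. The class is counted over 270 steps: their median correction is -3.7 kcal/mol, and four in five of them fall between -5.7 kcal/mol and -2.9 kcal/mol; the step told here lies inside that range. With only the electronic barrier of a further step in hand: take off 3.7 kcal/mol, keep 2.0 kcal/mol as margin; at least four of five counted steps lay inside. On this step the rule predicts 77.8 kcal/mol, the calculation finds 77.8 kcal/mol, 0.0 kcal/mol away, inside the margin.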